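`CC(=O)OC[C@:2]1(C(F)(F)F)[CH2:9][C:5](=O)[O:8]1`

What happens to the breaking of this ring when one group on it is swapped for another?

Start with the single change. Both reactants carry a trifluoromethyl group on C2, and the other group on C2 is the one that differs: `CC(=O)OC[C@]1(C(F)(F)F)CC(=O)O1` has an acetoxymethyl group there, `O=C1C[C@@](c2ccc(F)cc2)(C(F)(F)F)O1` has a 4-fluorophenyl group, and every other atom of the ring is the same in the two. Each reactant is a four-membered ring.

Now look at what has to happen, here for the acetoxymethyl member: `CC(=O)OC[C@:2]1(C(F)(F)F)[CH2:9][C:5](=O)[O:8]1>>CC(=O)OC[C:2](C(F)(F)F)=[O:8].O=[C:5]=[CH2:9]`. The ring comes apart into two molecules, a ketone and ketene. C9-C2 breaks, O8-C5 breaks, C2-O8 rises to a double bond and C9-C5 rises to a double bond. The changed group stands directly on C2, an atom that loses a bond in this step.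

That leaves several open questions. How high is the barrier in each member? How far has each breaking bond come at the transition state, and how evenly do the bonds change? Where does the step end?

Take the barrier to begin with. The level is ωB97M-V/def2-TZVP//B3LYP-D3(BJ)/def2-SVP in the gas phase and the energies are given in electronic energy, unless something else is named; a barrier is counted from the reactant at its lowest located minimum. The calculation finds that from the acetoxymethyl member to the 4-fluorophenyl member the barrier in electronic energy above the reactant at its lowest located minimum at ωB97M-V/def2-TZVP//B3LYP-D3(BJ)/def2-SVP in the gas phase goes up by 4.6 kcal/mol, from 54.3 kcal/mol to 58.9 kcal/mol.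

Next, the two transition states, one bond at a time. The bond orders are of Wiberg's kind, in the IAO basis, at B3LYP-D3(BJ)/def2-SVP. The group was changed on C2. The bond to ask about next is C9-C2, one of the two that break. How far has it come in each member? The share of its change in bond order that C9-C2 has made at the transition state of the 4-fluorophenyl member, 67%, is larger than that at the transition state of the acetoxymethyl member, 43%. Then comes O8-C5, the other breaking bond, whose oxygen is bonded to C2. What share has it made? The share of its change in bond order that O8-C5 has made at the transition state of the 4-fluorophenyl member, 55%, is smaller than that at the transition state of the acetoxymethyl member, 83%. The acetoxymethyl member lets us set its two bonds against each other: at the transition state of the acetoxymethyl member, C9-C2 is less advanced than O8-C5.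

Now both breaking bonds as a pair, in each member: the mean share of their change in bond order that the two breaking bonds have made at the transition state of the acetoxymethyl member, 63%, and that at the transition state of the 4-fluorophenyl member, 61%, are about the same. As for the place of the saddle point on the path, the transition state is late in both members. How evenly do the bonds change? The synchronicity at the transition state of the acetoxymethyl member, 0.68, is smaller than that at the transition state of the 4-fluorophenyl member, 0.90. Then the end of the step, with both products apart: the reaction energy in electronic energy between the separate, relaxed molecules of the two sides at ωB97M-V/def2-TZVP//B3LYP-D3(BJ)/def2-SVP in the gas phase for the 4-fluorophenyl member, 31.3 kcal/mol, is lower than that for the acetoxymethyl member, 36.0 kcal/mol. The barriers can also be read at the level used for the geometries: the barrier in electronic energy above the reactant at its lowest located minimum at B3LYP-D3(BJ)/def2-SVP in the gas phase for the 4-fluorophenyl member, 52.3 kcal/mol, is lower than that for the acetoxymethyl member, 54.5 kcal/mol.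

Does the share of change in C9-C2 go along with the barrier here?

In this pair the lower barrier in electronic energy above the reactant at its lowest located minimum at ωB97M-V/def2-TZVP//B3LYP-D3(BJ)/def2-SVP in the gas phase goes with the smaller share of its change in bond order that C9-C2 has made at the transition state.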